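Notes to self, reading the drawing first: `[CH:7]#[N+:2][CH2-:9].Fc1cc(F)cc([C:5]#[N:4])c1>>Fc1cc(F)cc([C:5]2=[N:4][CH2:9][N:2]=[CH:7]2)c1`. In the ylide, C7 bears one hydrogen and a triple bond to N2, N2 carries the formal plus charge, and C9, a methylene end on the other side of N2, carries the formal minus charge. In the nitrile, C5 is the cyano carbon and N4 the cyano nitrogen, with nothing further on it; C5 sits on a phenyl ring whose two fluorines both stand meta to that attachment point. The step drawn here, read from left to right, is a 1,3-dipolar cycloaddition of a nitrile ylide to a cyano group. The ylide brings three atoms, C7, N2 and C9, and the cyano group brings two, C5 and N4. Two bonds form: C7-C5 joins the hydrogen-bearing ylide carbon to the cyano carbon, and C9-N4 joins the methylene end to the cyano nitrogen. New in the product is a neutral five-membered ring with two ring nitrogens: C5 bears the aryl group and a double bond to N4, C7 a double bond to N2, and the methylene C9 stands between both nitrogens.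
Counted from the separated molecules: electronic energies, gas phase, geometries from B3LYP-D3(BJ)/def2-SVP throughout. This step's barrier is 10.3 kcal/mol at B3LYP/def2-SVP and 5.2 kcal/mol at B3LYP-D3(BJ)/def2-SVP: it moves by -5.1 kcal/mol. In its class 34 steps are computed alike, median move -6.2 kcal/mol; between -8.2 kcal/mol and -5.1 kcal/mol fall eight of ten moves: this step lies at the upper edge of that span. For a next step computed alike expect the barrier at B3LYP-D3(BJ)/def2-SVP within 2.0 kcal/mol of its barrier at B3LYP/def2-SVP plus the class's median: it held in eight of ten or more of these steps. Left as they are, this step's two barriers are 5.1 kcal/mol apart; the sum comes to 4.1 kcal/mol with the median, 1.1 kcal/mol away: within the allowance. This step belongs to the 34 steps counted.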